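In `C/[N+:8]([O-:4])=[CH:3]/C1CC1` the carbon C3 carries a cyclopropyl ring and one hydrogen. It is doubly bonded to N8, which carries a methyl group, a formal positive charge and O4 with its formal negative charge. In `O=C1OC[CH:2]=[CH:1]1` the double bond C1-C2 lies in a ring: C1 stands next to the carbonyl carbon of a ring ester, and C2 stands next to the methylene group that leads to the ring oxygen.

What do these two molecules make? The step as drawn is `C/[N+:8]([O-:4])=[CH:3]/C1CC1.O=C1OC[CH:2]=[CH:1]1>>C[N:8]1[O:4][C@@H:2]2COC(=O)[C@@H:1]2[C@@H:3]1C1CC1`. The step drawn here, read from left to right, is a 1,3-dipolar cycloaddition of a nitrone to an alkene. Two bonds form, C3-C1 and O4-C2. C3-N8 drops to a single bond, and so does C1-C2. The new ring runs through N8, O4, C2, C1 and C3, and it shares C1-C2 with the ring ester.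

The saddle point, exo in shape, and the minima on both sides were optimised at B3LYP-D3(BJ)/def2-SVP. How high does this saddle point stand at that level, what do the other levels give for it, and how far apart do they lie?

Unless something else is named, an energy here is an electronic energy at B3LYP-D3(BJ)/def2-SVP in the gas phase and a barrier is counted from the separated molecules. For the geometry's own level, the climb comes to a barrier that comes to 2.6 kcal/mol above the separated molecules, in electronic energy at B3LYP-D3(BJ)/def2-SVP in the gas phase.

Every other level is a single point on those structures. The first single point brings a barrier that comes to 13.0 kcal/mol above the separated molecules, in electronic energy at B3LYP/6-31G(d)//B3LYP-D3(BJ)/def2-SVP in the gas phase. The second brings a barrier that comes to 9.3 kcal/mol above the separated molecules, in electronic energy at B3LYP-D3(BJ)/def2-TZVP//B3LYP-D3(BJ)/def2-SVP in the gas phase. A second functional enters with a barrier that comes to 7.1 kcal/mol above the separated molecules, in electronic energy at PBE0-D3(BJ)/def2-TZVP//B3LYP-D3(BJ)/def2-SVP in the gas phase. A third functional supplies the remaining pair, beginning with a barrier that comes to 4.1 kcal/mol above the separated molecules, in electronic energy at ωB97X-D/def2-SVP//B3LYP-D3(BJ)/def2-SVP in the gas phase. Its partner level brings a barrier that comes to 10.7 kcal/mol above the separated molecules, in electronic energy at ωB97X-D/def2-TZVP//B3LYP-D3(BJ)/def2-SVP in the gas phase.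

What of the two ends of the step? The geometry's own level yields a reaction energy that comes to -29.5 kcal/mol between the separate, relaxed molecules of the two sides, in electronic energy at B3LYP-D3(BJ)/def2-SVP in the gas phase. The first single point yields a reaction energy that comes to -21.3 kcal/mol between the separate, relaxed molecules of the two sides, in electronic energy at B3LYP/6-31G(d)//B3LYP-D3(BJ)/def2-SVP in the gas phase. The second yields a reaction energy that comes to -20.9 kcal/mol between the separate, relaxed molecules of the two sides, in electronic energy at B3LYP-D3(BJ)/def2-TZVP//B3LYP-D3(BJ)/def2-SVP in the gas phase. The second functional yields a reaction energy that comes to -29.3 kcal/mol between the separate, relaxed molecules of the two sides, in electronic energy at PBE0-D3(BJ)/def2-TZVP//B3LYP-D3(BJ)/def2-SVP in the gas phase. The third functional yields a reaction energy that comes to -36.9 kcal/mol between the separate, relaxed molecules of the two sides, in electronic energy at ωB97X-D/def2-SVP//B3LYP-D3(BJ)/def2-SVP in the gas phase, and its partner level yields a reaction energy that comes to -28.9 kcal/mol between the separate, relaxed molecules of the two sides, in electronic energy at ωB97X-D/def2-TZVP//B3LYP-D3(BJ)/def2-SVP in the gas phase.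

How far does each barrier lie from the one at the geometry's own level? Taking the levels in the same order, going from B3LYP-D3(BJ)/def2-SVP to B3LYP/6-31G(d)//B3LYP-D3(BJ)/def2-SVP, in electronic energy in the gas phase, raises the barrier, counted from the separated molecules, by 10.4 kcal/mol. For the next level, going from B3LYP-D3(BJ)/def2-SVP to B3LYP-D3(BJ)/def2-TZVP//B3LYP-D3(BJ)/def2-SVP, in electronic energy in the gas phase, raises the barrier, counted from the separated molecules, by 6.7 kcal/mol. With the second functional, going from B3LYP-D3(BJ)/def2-SVP to PBE0-D3(BJ)/def2-TZVP//B3LYP-D3(BJ)/def2-SVP, in electronic energy in the gas phase, raises the barrier, counted from the separated molecules, by 4.5 kcal/mol. With the third, going from B3LYP-D3(BJ)/def2-SVP to ωB97X-D/def2-SVP//B3LYP-D3(BJ)/def2-SVP, in electronic energy in the gas phase, raises the barrier, counted from the separated molecules, by 1.5 kcal/mol. For its partner level, going from B3LYP-D3(BJ)/def2-SVP to ωB97X-D/def2-TZVP//B3LYP-D3(BJ)/def2-SVP, in electronic energy in the gas phase, raises the barrier, counted from the separated molecules, by 8.1 kcal/mol.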